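A: The forecaster saw this reaction as drawn, `O(C(=O)C1[C@@H](C2=C(N(C=1C)[C:6](=[O:1])[O:2][C:7]([CH3:9])(C)C)CC(C)(C)CC2=O)c1cc(C#N)ccc1)CC1CCN(CC1)C(OC(C)(C)C)=O>>C12N([C:6](=[O:2])[OH:1])C(C)=C([C@@H](C=1C(=O)CC(C)(C2)C)c1cccc(C#N)c1)C(=O)OCC1CCN(CC1)C(=O)OC(C)(C)C.C[C:7](=[CH2:9])C`, along with the bonds that change, the level and the medium. It saw no number of the calculation.

B: What kind of step is it?

A: In kind, the step is a loss of isobutene from a tert-butyl carbamate.

B: Which atoms carry the change?

A: The ring nitrogen bears C6. C6 has O1 doubly bonded and O2 singly bonded. O2 links C6 to the tertiary carbon C7, and C9 is a methyl carbon on C7 that bears H9. O1-H9 forms, while O2-C7 and C9-H9 break. C6-O1 drops to a single bond, and C6-O2 and C7-C9 each rise to a double bond.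

B: What did the forecaster make of the two breaking bonds?

A: The forecaster reasoned that the tertiary carbon C7 should stabilise positive charge well. It expected O2-C7 to stretch well ahead of the proton transfer, in an ion-pair-like transition state. It expected C9-H9 to lengthen moderately.

B: And the height of the barrier?

A: The forecaster argued that the ring nitrogen would donate less to the carbamate carbonyl than a simple amine nitrogen, because its lone pair would be drawn into the enaminone and the unsaturated ester. That should lower the barrier somewhat. The forecaster thought that a poorer base at O1 should offset a little of the gain. In the gas phase the forecaster expected nothing to stabilise the charge separation. It assumed that the cyclic transition state would cost little entropy, and it judged that the free energy barrier should lie close to the enthalpy barrier.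

B: What stands behind the numbers we compare this with?

A: Both geometries and energies were produced by a neural network potential named OrbMol v2. The potential approximates ωB97M-V in def2-TZVPD. A small network taught on like steps at the potential's target DFT level adjusted the electronic energies and left the geometries unchanged. Barriers count from the reactant-side minimum, in gas-phase free energy (low modes treated after Grimme, 1 atm and 298 K).

B: How high is the climb?

A: The loss of isobutene comes out with a barrier of 31.9 kcal/mol. The blind guess of 34.0 kcal/mol for the barrier came out 2.1 kcal/mol too high. The barrier rests on one initial conformer.

B: And the two sides of the reaction?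

A: This step carries a 10.9 kcal/mol reaction energy, between the path's two minima, where the products stay together as one complex.

B: Now the bond at the tertiary carbon.

A: The optimised structures show O2-C7 of length 1.48 Å at the reactant end of the path and O2-C7 at 2.38 Å in the transition structure. The guess of 2.35 Å for O2-C7 ended up 0.03 Å too short.

B: How much bonding remains between those two atoms?

A: The Wiberg bond orders were computed with GFN2-xTB. O2 and C7 share a bond order of 0.10 for O2-C7 at the transition state.

B: What about the two oxygens on C6?

A: C6 carries a bond order of 1.37 for C6-O1 and a bond order of 1.51 for C6-O2.

B: And the two carbons of the alkene?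

A: Those atoms share a bond order of 1.38 for C7-C9.

B: That leaves H9, between its two partners.

A: The bonds to H9 show a bond order of 0.25 for O1-H9 and a bond order of 0.56 for C9-H9. On the oxygen side, the computation gives an O1-H9 length of 1.47 Å in the transition structure and O1-H9 at 0.98 Å at the path's end.

B: And on the carbon side?

A: The optimised structures place C9-H9 at 1.09 Å at the start of the path and C9-H9 at 1.23 Å in the transition structure. The guess of 1.27 Å for C9-H9 was 0.04 Å too long. The correction enters the electronic energy only, and the thermal terms are the potential's own.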